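`CC[C@@:2]1(c2cc(F)cc(F)c2)[CH2:4][C:1](=O)[O:5]1>>CC[C:2](c1cc(F)cc(F)c1)=[CH2:4].O=[C:1]=[O:5]`

`CC[C@@:2]1(c2ccc(Cl)cc2)[CH2:4][C:1](=O)[O:5]1>>CC[C:2](c1ccc(Cl)cc1)=[CH2:4].O=[C:1]=[O:5]`

The two reactions drawn here belong to one class: read from left to right, each is a loss of carbon dioxide from a beta-lactone ([2+2] cycloreversion to an alkene).

Both the 3,5-difluorophenyl member and the 4-chlorophenyl member start from a four-membered ring of three carbon atoms and one oxygen atom. Around this ring, C1 is the carbonyl carbon, bonded to the ring oxygen O5 and to the methylene carbon C4; C4 is bonded to C2, and C2 is bonded back to O5. C2 carries no hydrogen: its two remaining bonds go to an ethyl group and an aryl ring. In each reaction, the bonds C4-C1 and C2-O5 break. C4-C2 rises to a double bond, and O5-C1 rises to a double bond. The one group that differs is the aryl ring on C2. The 3,5-difluorophenyl member has a fluorine atom at each meta position of that ring, and the 4-chlorophenyl member has one chlorine atom at the para position, both counted from the ring carbon bonded to C2. Each aryl group sits directly on C2, an atom at which a bond breaks, and its halogen atoms are bonded to the aryl ring alone. The products are carbon dioxide, built from C1, O5 and the carbonyl oxygen, and an alkene with C4 as its methylene end and C2 as the end that bears the ethyl and aryl groups.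

A barrier means, for both members, the height above the reactant at its lowest located minimum; electronic energy and the level B3LYP-D3(BJ)/def2-SVP apply to every barrier here; no lower barrier is named where the two lie within 1.0 kcal/mol; no structure is optimised anew in the solvent model: the geometries are the gas-phase ones. In the gas phase one finds a barrier of 34.0 kcal/mol for the 3,5-difluorophenyl member and of 31.6 kcal/mol for the 4-chlorophenyl member; between the two lies a gap of 2.4 kcal/mol, the 4-chlorophenyl member being the lower. In a conductor-like polarizable continuum model of toluene the calculation gives 31.1 kcal/mol for the 3,5-difluorophenyl member and 27.9 kcal/mol for the 4-chlorophenyl member; the 4-chlorophenyl member's is the lower by 3.2 kcal/mol. The change from the gas phase to the conductor-like model of toluene moves the 3,5-difluorophenyl member's barrier by -2.9 kcal/mol and the 4-chlorophenyl member's by -3.7 kcal/mol; taken as the 4-chlorophenyl member's barrier less the 3,5-difluorophenyl member's, the gap is -2.4 kcal/mol in the gas phase and -3.2 kcal/mol in the conductor-like model of toluene, a move of 0.8 kcal/mol. Across 196 counted pairs of 106 reactions in this class, 2.2 kcal/mol is the median size of a barrier's move and 0.8 kcal/mol that of a gap's; eight of ten gaps move by 1.6 kcal/mol or less; 151 of the pairs have a gap that is called in the gas phase: in the conductor-like model of toluene the order is kept in 145 of these, turned round in none and too close to call in 6; this pair is one of those counted. As for a further pair of this class, the estimate of the gap in the conductor-like model of toluene is the gap in the gas phase, to within 1.6 kcal/mol in eight cases of ten; a barrier by itself moves by 2.2 kcal/mol in the median, at least twice as far as a gap (0.8 kcal/mol); the 1.6 kcal/mol comes from the spread of the gaps' moves and says nothing of the error of the continuum model. With 0.8 kcal/mol, the move of this pair's gap lies within the allowance of 1.6 kcal/mol; the order of the two holds, with the 4-chlorophenyl member the lower in the gas phase as in the conductor-like model of toluene.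

How often such an estimate holds was counted on some computed cases of the class; for further cases it may hold less often.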